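`N#C[C:10]1=[CH:8][CH2:1][S:3](=O)(=O)[CH2:6][CH:9]=[CH:2]1>>N#C/[C:10]([CH:8]=[CH2:1])=[CH:2]/[CH:9]=[CH2:6].O=[S:3]=O`

`O=[N+]([O-])c1ccc([C:10]2=[CH:8][CH2:1][S:3](=O)(=O)[CH2:6][CH:9]=[CH:2]2)cc1>>O=[N+]([O-])c1ccc(/[C:10]([CH:8]=[CH2:1])=[CH:2]/[CH:9]=[CH2:6])cc1.O=[S:3]=O`

The two reactions shown share their class: either one, taken from left to right as drawn, is a cheletropic loss of sulfur dioxide from a 2,7-dihydrothiepine 1,1-dioxide to a hexa-1,3,5-triene whose middle double bond is cis along the chain.

One group changes between the two structures: C10 carries a cyano group in the cyano member and a 4-nitrophenyl group in the 4-nitrophenyl member. Left-hand side of each reaction: one molecule, built on a seven-membered ring with a sulfur atom in it. Ring order: C10, C8, C1, S3, C6, C9, C2, with double bonds at C8-C10 and C2-C9 and two oxygens on S3. Right-hand side of each reaction: two molecules, sulfur dioxide, which holds S3, and an open chain of six carbons in the order C1, C8, C10, C2, C9, C6.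

The bond changes are the same for both members. C1-S3 is lost and C6-S3 is lost, so the ring is open on the right. C1-C8 rises to a double bond, C10-C2 rises to a double bond, and C9-C6 rises to a double bond. C8-C10 drops to a single bond, and C2-C9 drops to a single bond.

The changed group stands on C10 on both sides, so it sits directly on an atom whose bonds change: C10 is one end of C8-C10 and of C10-C2. C10 is two bonds from C1 by way of C8, and three bonds from C6 by way of C2 and C9. In the cyano member, the cyano carbon is bonded to C10. In the 4-nitrophenyl member, a benzene ring carbon is bonded to C10, and the nitro group stands para to that carbon.

In the solvent model no structure is relaxed again: reactants and products stand as optimised in the gas phase; for both members the reaction energy is taken between the separate, relaxed molecules of the two sides, right-hand side less left-hand side; the reaction energies compared are electronic ones, from the single level B3LYP-D3(BJ)/def2-SVP; reaction energies are ranked with their signs, the more negative being the lower, and not ranked at 1.0 kcal/mol or less apart.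

For the reaction energy in the gas phase the calculation returns 8.8 kcal/mol for the cyano member and 12.8 kcal/mol for the 4-nitrophenyl member: the cyano member is lower in reaction energy by 4.0 kcal/mol.

The reaction energies in a conductor-like polarizable continuum model of acetonitrile are 11.6 kcal/mol (the cyano member) and 16.3 kcal/mol (the 4-nitrophenyl member); the two differ by 4.7 kcal/mol, with the cyano member the lower.

Subtracting the cyano member's reaction energy from the 4-nitrophenyl member's gives the energy of a formal exchange: the 4-nitrophenyl member's reaction forwards, the cyano member's backwards.

The step from the gas phase to the conductor-like model of acetonitrile changes the reaction energy of the cyano member by +2.8 kcal/mol and that of the 4-nitrophenyl member by +3.5 kcal/mol; with its sign, the difference is +4.0 kcal/mol before and +4.7 kcal/mol after the change, 0.7 kcal/mol apart.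

Within the class (128 counted pairs from 92 reactions), this change of medium shifts a reaction energy by 3.0 kcal/mol and the difference within a pair by 0.4 kcal/mol, median sizes; in eight pairs out of ten the difference changes by at most 0.7 kcal/mol; for the 82 pairs that can be ranked in the gas phase, the ranking in the conductor-like model of acetonitrile is the same in 70, reversed in none and too close to call in 12; this pair was itself counted.

In the case of one more pair from this class, the difference in the conductor-like model of acetonitrile can be put equal to the one in the gas phase, a rule that is off by 0.7 kcal/mol or less eight times out of ten; in 70 of the 82 ranked pairs the lower member stays the same; for a single reaction energy the median shift is 3.0 kcal/mol, two times the difference's 0.4 kcal/mol or more; the 0.7 kcal/mol reflects how the differences scatter, not how accurate the continuum model is.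

Held against that rule, this pair's difference changes by 0.7 kcal/mol, within the rule's 0.7 kcal/mol; and the cyano member keeps the lower reaction energy from the gas phase to the conductor-like model of acetonitrile.

How often such an estimate holds was counted on some computed cases of the class; for further cases it may hold less often.

On the same geometries the more reliable ωB97M-V/def2-TZVP gives gas-phase reaction energies of +17.0 kcal/mol for the cyano member and +20.8 kcal/mol for the 4-nitrophenyl member.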